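Methoxy member: `CO[C:1](=[O:5])[CH2:6][Si:2](C)(C)C>>CO[C:1]([O:5][Si:2](C)(C)C)=[CH2:6]`. Cyclopropyl member: `C[Si:2](C)(C)[CH2:6][C:1](C1CC1)=[O:5]>>C[Si:2](C)(C)[O:5][C:1](C1CC1)=[CH2:6]`.

The pair shown is made of two reactions of a single class: from left to right as drawn, a 1,3-shift of a silyl group from carbon to oxygen each time.

Same in both: Si2 carries three methyl groups, and C1 is the carbon bonded to both C6 and O5. On the left-hand side, the methoxy member is an ester and the cyclopropyl member a ketone, and in each, Si2 sits on the methylene carbon C6 while O5 is a carbonyl oxygen. On the right-hand side, each member has a terminal methylene at C6, and O5 links C1 to Si2. The bond new on the right is Si2-O5, and the bond gone is Si2-C6. Between the same atoms, C6-C1 rises to a double bond and C1-O5 drops to a single bond. The one group that differs is the substituent on C1: in the methoxy member a methoxy group, attached through its oxygen, and in the cyclopropyl member a three-membered carbon ring, attached through a ring carbon. On both sides of each reaction this group sits directly on C1, an atom whose bonds change. That places it next to C6 and O5, and two bonds from Si2.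

Reaction energies are ranked with their signs, the more negative being the lower, and not ranked at 1.0 kcal/mol or less apart; the four reaction energies are computed at B3LYP-D3(BJ)/def2-SVP for the gas phase; a reaction energy is, for both members, the difference between the reactant and the product, each at its lowest located minimum, left-hand side subtracted from right-hand side; reactants and products keep the structures optimised at B3LYP-D3(BJ)/def2-SVP, where their harmonic frequencies are computed as well; the zero-point-corrected energy of a molecule is its electronic energy together with what its harmonic vibrations hold at absolute zero.

In electronic energy, 4.9 kcal/mol is computed as the reaction energy of the methoxy member, -5.8 kcal/mol as that of the cyclopropyl member; the two differ by 10.7 kcal/mol, with the cyclopropyl member the lower.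

In the zero-point-corrected energy the methoxy member shows a reaction energy of 4.6 kcal/mol, the cyclopropyl member one of -6.0 kcal/mol; the difference comes to 10.6 kcal/mol, and the lower value belongs to the cyclopropyl member.

On paper, the cyclopropyl member's reaction forwards and the methoxy member's backwards add up to an exchange, whose energy is the cyclopropyl member's reaction energy less the methoxy member's.

From electronic energy to the zero-point-corrected energy, -0.3 kcal/mol is the shift of the methoxy member's reaction energy and -0.2 kcal/mol that of the cyclopropyl member's; that takes the difference from -10.7 kcal/mol to -10.6 kcal/mol: a change of 0.1 kcal/mol.

In this class, where 196 pairs of 185 reactions are counted, signs aside, the median is 0.2 kcal/mol for a reaction energy's shift and 0.2 kcal/mol for a difference's change, and 0.4 kcal/mol bounds the change in eight pairs out of ten; for the 145 pairs that can be ranked in electronic energy, the ranking in the zero-point-corrected energy is the same in 143, reversed in none and too close to call in 2; that count includes this pair.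

Given a further pair from this class, take the difference in the zero-point-corrected energy to be its value in electronic energy: within 0.4 kcal/mol of that value eight times out of ten; the lower member stays the lower in 143 of 145 pairs that can be ranked; single reaction energies are shifted no more than differences in this class: 0.2 kcal/mol against 0.2 kcal/mol in the median; what is measured is the change of the kind of energy, not the error of the harmonic treatment.

Carried over unchanged, this pair's difference would be off by 0.1 kcal/mol, within the 0.4 kcal/mol allowed; the cyclopropyl member stays the lower member, in electronic energy and in the zero-point-corrected energy.

How often such an estimate holds was counted on some computed cases of the class; for further cases it may hold less often.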